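Which bonds have to be made and broken in `[H]/[N:3]=[CH:8]\N.C/[CH:7]=[CH:9]\[CH2:5]C>>C[CH:7]([CH:8](N)[NH2:3])/[CH:9]=[CH:5]\C`? You have to make two, C8-C7 and N3-H5, and you have to break one, C5-H5. The steps of its class are taken from two public data sets and computed anew: those in which the same pattern of bonds between the same elements forms, breaks and changes in order.

Now look at what you are given. What is the left-hand molecule? It is a single carbon, C8, with a double bond to N3, an amino group and one hydrogen; N3 carries one hydrogen of its own. And the right-hand molecule? It is a chain of five carbons with one double bond, between C7 and C9. C7 carries a methyl group and one hydrogen, and C9 carries one hydrogen and the link to C5. C5 is a methylene carbon: it bears H5, one further hydrogen and the methyl group that ends the chain.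

Where do the new bonds go? C8, the carbon between the two nitrogens, bonds to C7, the chain carbon that bears the methyl group, and N3 takes H5 from C5. What of the double bonds? C7-C9 drops to a single bond, C9-C5 rises to a double bond, and C8-N3 drops to a single bond. How many atoms take part? At the saddle point the reacting atoms form a ring of six atoms, running N3, C8, C7, C9, C5, H5 and back to N3.

What is new in the product? C8 bears the amino group, N3, one hydrogen and C7, and N3 is now a second amino group, bearing the former H5 and its original hydrogen. C7 carries C8 besides its methyl group and hydrogen, and the double bond stands between C9 and C5, where C5 keeps one hydrogen and its methyl group.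

The geometries come from B3LYP-D3(BJ)/def2-SVP; the barriers, electronic energies in the gas phase, count from the separated molecules. At M06-2X/def2-TZVP this step's barrier is 41.3 kcal/mol, at ωB97M-V/def2-TZVP 43.2 kcal/mol: a move by +1.9 kcal/mol. In its class, 52 steps computed alike, the same change comes to +1.4 kcal/mol in the median and to between +0.3 kcal/mol and +2.1 kcal/mol in eight of ten: this step lies inside that span. In eight of ten or more of these steps the class's median, added to the barrier at M06-2X/def2-TZVP, gave the barrier at ωB97M-V/def2-TZVP to within 1.1 kcal/mol: on a next step of the class computed alike allow for that much. For this step the sum is 42.7 kcal/mol and the barrier at ωB97M-V/def2-TZVP 43.2 kcal/mol: 0.5 kcal/mol apart, within the allowance; with nothing added the two barriers lie 1.9 kcal/mol apart; this step is itself among the 52 steps counted.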